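Which bonds change in `[CH:9](COc1c(Cl)cc(-c2n[nH]cc2-c2ccccc2)c(O)[c:5]1)=[CH2:4]>>c1(-c2ccccc2)c[nH]nc1-c1cc(Cl)c2OC[C@@H:9]([CH2:4])[c:5]2c1O`? C9-C5 forms, and C4-C9 becomes single. The drawn structures show no bond that breaks. In kind, the step is an attack of an aryl radical on an allyl group that makes a five-membered ring.

What sits on and next to the reacting atoms? C5 is the ring carbon that carries the unpaired electron in the reactant. One of its ring neighbours bears the hydroxyl group, and the other bears the oxygen of the allyloxy group. That oxygen is tied through a methylene group to C9, so the new bond joins two atoms of one molecule and closes a ring. C9 bears one hydrogen and the double bond to C4, a terminal methylene. Further round the benzene ring stand a chlorine atom and a pyrazole ring with a phenyl group. In the product the unpaired electron stands on C4, and C9 is a stereocentre.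

How far apart are C9 and C5 in the transition state, and how much has C4-C9 stretched there? The computation gives C9-C5 measuring 2.34 Å at the saddle and a C4-C9 distance of 1.34 Å at the transition state. For comparison, the double bond shows C4-C9 at 1.32 Å at the path's start. On the other side of the step stand a C9-C5 distance of 1.51 Å in the path's last minimum and a C4-C9 distance of 1.48 Å at the product end.

How high does the barrier lie? For this question, the zero is the minimum at the start of the path, in gas-phase electronic energy. The neural network potential OrbMol v2 gave both geometries and energies. The step has a barrier of 1.5 kcal/mol. The barrier comes from a single starting conformer.

And where does the step finish? The calculation places it at a reaction energy of -36.7 kcal/mol from the first minimum to the last. The potential was trained to match ωB97M-V with def2-TZVPD.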